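What could the forecaster see, and what could it not? It had the drawn structures, the bonds that change, the level and the medium; it had no number of the calculation. The reaction as drawn is `c1(ccc(cc1)F)NC(=O)N([C@@H](C)[C:9](=O)[O-:1])Cc1ccc([N+](=O)[O-])cc1.[CH2:4](C=C)[Br:8]>>[O-][N+](=O)c1ccc(cc1)CN([C@H]([C:9](=O)[O:1][CH2:4]C=C)C)C(=O)Nc1ccc(F)cc1.[Br-:8]`. What happens here is a substitution of halide by a carboxylate. In the substrate, O1 is a carboxylate oxygen bonded to C9, and the formal negative charge sits on O1. In the allyl bromide, Br8 is bonded to C4, the carbon next to the double bond. Between the two sides, O1-C4 forms and C4-Br8 breaks. Three things have to be known: the barrier, and the lengths of O1-C4 and C4-Br8 at the saddle point.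

The forecaster reasoned that the allyl group would lower the barrier that a bare anion would face at a primary bromide. The forecaster judged the carboxylate to be a weak nucleophile with its charge spread over two oxygens. The forecaster reasoned that the urea hydrogen would stabilise the carboxylate internally and that this stabilisation would be partly given up as charge moved toward bromine. The nitrobenzyl and fluorophenyl groups were thought to strengthen that contact. These effects should raise the barrier above that of a bare anion. The forecaster expected an exothermic step and therefore a transition state somewhat early to central. At such a transition state C4-Br8 should be stretched and O1-C4 should stay long beside the product ester.

Only a calculation can answer these questions. Structures and energies were computed with OrbMol v2, a neural network potential. Energies are gas-phase electronic energy, measured from the partners' complex, where nothing else is named.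

How high does the barrier lie? The calculation yields a 17.2 kcal/mol barrier. The blind guess of 15.0 kcal/mol for the barrier proved 2.2 kcal/mol too low. The path started from one starting conformer.

What has to be known next is how the bonds and the charge stand at the transition state. GFN2-xTB provided charges and Wiberg bond orders. Of the two partners, the substrate has given up charge at the transition state, while the allyl bromide has taken up charge at the transition state. Inside the carboxylate, the computed structure has a bond order of 1.44 for C9-O1 at the saddle point.

How long is the breaking bond? Two lengths frame it: a C4-Br8 distance of 1.98 Å at the reactant end and a C4-Br8 distance of 2.50 Å in the transition structure. The guess of 2.35 Å for C4-Br8 lay 0.15 Å too short. Its strength at the transition state is given by a bond order of 0.45 for C4-Br8.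

And the forming bond? Here the optimised structure carries a bond order of 0.30 for O1-C4. Two lengths frame this bond as well: an O1-C4 distance of 1.46 Å at the product end of the path and an O1-C4 distance of 2.03 Å at the transition state. The guess of 2.03 Å for O1-C4 turned out right to the printed digit. The potential mimics ωB97M-V with def2-TZVPD.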